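On seeing `CO/[CH:7]=[CH:4]/[CH:5]=[CH:1]\[CH:2]=[CH:3]/[CH3:6]>>CO[CH2:7]/[CH:4]=[CH:5]\[CH:1]=[CH:2]/[CH:3]=[CH2:6]`, the forecaster thought of one hydrogen crossing the whole chain in a single pericyclic move.

As drawn, from left to right, this step is a [1,7]-sigmatropic hydrogen shift.

The drawing settles which atoms take part. H6 sits on the methyl carbon C6 at one end of a chain of seven carbons, and C7 at the other end carries the methoxy group. H6-C6 breaks and H6-C7 forms. C6-C3, C2-C1 and C5-C4 rise to double bonds, while C3-C2, C1-C5 and C4-C7 drop to single bonds. The methoxy group stays on C7, and the chain has three double bonds on both sides of the arrow. C6 becomes a bare methylene end, and C7 becomes a saturated carbon joined to the oxygen.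

What shape should the chain take for this transfer? The forecaster reasoned that the chain must coil into a helix with the hydrogen bridging its two ends. It judged that the geometry of the reactant would permit this coiling. The forecaster concluded that the shift would run as one concerted transfer rather than stepwise.

How high should the pass be? The forecaster argued that a helix should accommodate a linear carbon-hydrogen-carbon arrangement better than a shift across five atoms could. It concluded that the barrier should stay below that of such a shift.

Where should the hydrogen stand at the top? The forecaster pictured it midway between C6 and C7, in a central transition state. It expected the bond to C6 to be the more stretched of the two.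

Now the calculation, and the position of the hydrogen. The departure starts from an H6-C6 distance of 1.11 Å at the reactant end of the path. The optimised saddle point has an H6-C6 distance of 1.41 Å at the transition state. The forecast of 1.44 Å for H6-C6 was 0.03 Å too long, which counts as a hit. On the side of C7, the same structure shows an H6-C7 distance of 1.35 Å. The forecast of 1.38 Å for H6-C7 was 0.03 Å too long, which counts as a hit. H6-C6 at the transition state, 1.41 Å, is longer than H6-C7, 1.35 Å. The path closes on an H6-C7 distance of 1.12 Å at the product end of the path.

What moves at the saddle point? This structure carries a single imaginary frequency of 1393i cm-1. Of the stretching of the two forming and breaking bonds in the imaginary mode, H6-C7 makes up 49%; of the stretching of the two forming and breaking bonds in the imaginary mode, H6-C6 makes up 51%.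

How far have the bonds come at that point? By bond order is meant the Wiberg bond order in the IAO basis, by charge the IAO charge, at B3LYP-D3(BJ)/def2-SVP. H6-C7 stands at 53% of its change in bond order at the transition state, and H6-C6 stands at 56% of its change in bond order. The two forming and breaking bonds have made 54% of their change in bond order on average, with a synchronicity of 0.97 at the transition state. At the transition state, H6-C6 and H6-C7 are about equally far along. The blind forecast that the transition state would be central holds: this is a central transition state. Along the path the bonds change in one stage.

And the chain between the two ends? Along it stand C6-C3 with a bond order of 1.40 at the transition state, C2-C1 with a bond order of 1.45 and C5-C4 with a bond order of 1.50. Beside these stand C3-C2 with a bond order of 1.42, C1-C5 with a bond order of 1.38 and C4-C7 with a bond order of 1.27.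

What do the three atoms of the transfer carry? The migrating atom has a charge of 0.13 e on H6 at the reactant end of the path and a charge of 0.13 e on H6 at the transition state. The carbon it leaves has a charge of -0.38 e on C6 at the reactant end of the path, then a charge of -0.33 e on C6 at the transition state. The carbon it reaches has a charge of 0.08 e on C7 at the reactant end of the path, then a charge of 0.02 e on C7 at the transition state.

That leaves the energy of the shift. The setting, unless another is named: electronic energy, ωB97M-V/def2-TZVP//B3LYP-D3(BJ)/def2-SVP, the gas phase, with a barrier measured from the reactant at its lowest located minimum. The calculation assigns the step a reaction energy of 8.7 kcal/mol at ωB97M-V/def2-TZVP//B3LYP-D3(BJ)/def2-SVP in the gas phase, in electronic energy, between the reactant and the product, each at its lowest located minimum. For the pass itself it gives a 33.3 kcal/mol barrier at ωB97M-V/def2-TZVP//B3LYP-D3(BJ)/def2-SVP in the gas phase, in electronic energy, above the reactant at its lowest located minimum. The blind forecast of 23.0 kcal/mol for the barrier in electronic energy above the reactant at its lowest located minimum at ωB97M-V/def2-TZVP//B3LYP-D3(BJ)/def2-SVP in the gas phase was 10.3 kcal/mol too low.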